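The forecaster's first thought was of what the furan would have to give up to react with the substrate. The reaction as drawn is `C(=O)(NNC(=O)/[CH:8]=[CH:5]/c1ccc(O)c(O)c1)COc1c2c(ccc1)cccn2.[cH:3]1[cH:9][cH:1][cH:4]o1>>c1cc(c2ncccc2c1)OCC(NNC([C@@H:8]1[C@@H:3]2O[C@@H:4]([CH:1]=[CH:9]2)[C@H:5]1c1cc(O)c(O)cc1)=O)=O`.

This is a Diels-Alder reaction.

The forecaster was given the structures, the bonds that change, the method and the questions, and no number. Two bonds form: C5-C4 and C8-C3. On the substrate, C8 carries the carbonyl group and C5 the dihydroxyphenyl ring. In the product, an oxygen atom bridges C3 and C4. C8-C5, C4-C1 and C9-C3 each drop to a single bond, and C1-C9 rises to a double bond.

How high should the barrier be? The forecaster reasoned that the furan would pay for the loss of its aromatic stabilization. It thought the alkene would be only a modest electron acceptor. The forecaster judged an amide-like carbonyl to be a weaker withdrawing group than an ester or a nitrile. It expected the dihydroxyphenyl ring to push density into the alkene and lower its electrophilicity. The alkene should also lose its conjugation with both the ring and the carbonyl group. The forecaster assumed that an electronic energy would carry no entropy penalty. The forecaster concluded that these costs would fix its figure for the barrier.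

How long should the forming bonds be at the transition state? The forecaster reasoned that C5 would be the electrophilic end of the alkene as the carbon beta to the carbonyl. It expected this to favour earlier bonding at C5-C4 and to leave negative charge at C8 for the carbonyl to stabilize. The forecaster thought that the donating ring would weaken this polarization. It reasoned that benzylic stabilization would compete by favouring bonding at C8. The forecaster concluded that the asynchrony would be mild, with C5-C4 slightly shorter than C8-C3.

Now the calculation.

The source of the geometries and energies is a neural network potential, OrbMol v2. The potential was fitted to ωB97M-V/def2-TZVPD. A small network taught on related steps at the potential's target DFT level corrected both geometries and energies.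

Values are gas-phase electronic energy, counted from the separate molecules.

What do the two sides of the reaction give? Between them stands a -12.1 kcal/mol reaction energy between the separate, relaxed molecules of both sides.

And the climb? This step has a barrier of 21.4 kcal/mol. The blind forecast of 24.0 kcal/mol for the barrier was 2.6 kcal/mol too high. The path began from a single starting conformer.

Wiberg bond orders and charges stem from GFN2-xTB.

How far have the bonds changed at the transition state? The former alkene link has a C8-C5 bond order of 1.38 in the transition state. The furan ring shows a C4-C1 bond order of 1.28, a C1-C9 bond order of 1.56 and a C9-C3 bond order of 1.31. The two forming bonds stand at a C5-C4 bond order of 0.40 and a C8-C3 bond order of 0.33.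

What lengths do the new bonds have? The product has C5-C4 of length 1.56 Å at the end of the path and C8-C3 at 1.57 Å at the path's product end.

The saddle point has C5-C4 at 2.04 Å at the saddle. The guess of 2.15 Å for C5-C4 lay 0.11 Å too long.

The partner bond appears with a C8-C3 distance of 2.16 Å at the saddle. The guess of 2.25 Å for C8-C3 came out 0.09 Å too long. The carbonyl group on the alkene lies away from the diene (exo), and the other approach is not told here.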